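I start with what is drawn. The starting structure is `CC(C)(C)O/[CH:7]=[CH:6]/[CH2:2][O:9][C:8](C)=[CH2:3]`. A tert-butoxy group sits on C7. C7 is double-bonded to C6, and C6 carries the methylene carbon C2. C2 is bonded to O9. O9 is bonded to C8. C8 carries a methyl group and a double bond to the methylene end C3.

I trace the chain: C7, C6, C2, O9, C8, C3. Six atoms. Its ends are C7 and C3. I commit to joining them. C3-C7 forms and O9-C2 breaks. C8-O9 rises to a double bond, and C2-C6 rises to a double bond. C3-C8 drops to a single bond, and C6-C7 drops to a single bond. The whole step is `CC(C)(C)O/[CH:7]=[CH:6]/[CH2:2][O:9][C:8](C)=[CH2:3]>>CC(C)(C)O[C@H:7]([CH2:3][C:8](C)=[O:9])[CH:6]=[CH2:2]`.

Now the fork. The bonds are the same on both paths. What differs is the name of the path. The reacting atoms form a ring of six atoms at the transition state: a chair on one path, a boat on the other. The chair path ends at `[CH2:2]=[CH:6][C@@H:7]([CH2:3][C:8](C)=[O:9])OC(C)(C)C`. The boat path ends at `[CH2:2]=[CH:6][C@H:7]([CH2:3][C:8](C)=[O:9])OC(C)(C)C`. I compare the two drawings, and they are mirror images. The hand drawn at C7 is arbitrary: the reactant is achiral, so each path gives both enantiomers.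

What would one expect from the structures alone? The forecaster reasoned that the tert-butoxy group on C7 would be the decisive group. It reasoned that this group would settle pseudoequatorially in the chair. It expected the six atoms to stay staggered along each partial bond. The forecaster pictured the boat with the two ends of the ring eclipsed. It expected the tert-butoxy group to be pushed toward O9 and C8 there. The forecaster argued that an open chain would offer the boat no compensation. The forecaster expected that the chair path would have the lower barrier. It guessed the size of the gap as well.

I turn to the calculation: barriers are counted from the reactant at its lowest located minimum; unless something else is named they are given in electronic energy, in the gas phase, at ωB97M-V/def2-TZVP//B3LYP-D3(BJ)/def2-SVP. On the two barriers, the blind forecast that the chair path would have the lower barrier holds: the barrier in electronic energy above the reactant at its lowest located minimum at ωB97M-V/def2-TZVP//B3LYP-D3(BJ)/def2-SVP in the gas phase on the chair path, 30.8 kcal/mol, is lower than that on the boat path, 33.1 kcal/mol. Then the gap: the blind forecast of 4.0 kcal/mol for the gap by which the chair path would lie below the other, both barriers taken in electronic energy above the reactant at its lowest located minimum at ωB97M-V/def2-TZVP//B3LYP-D3(BJ)/def2-SVP in the gas phase, came out 1.7 kcal/mol too large, which counts as a hit.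

I settle the fork next. The chair path is favoured over the boat path, of the paths computed. The barrier in electronic energy above the reactant at its lowest located minimum at ωB97M-V/def2-TZVP//B3LYP-D3(BJ)/def2-SVP in the gas phase of the boat path lies 2.3 kcal/mol above that of the chair path.

Now the saddle points themselves. The bond orders are of Wiberg's kind, in the IAO basis, at B3LYP-D3(BJ)/def2-SVP. On where each saddle point sits along its path, the transition state is central in both paths. The two paths are about the same in the mean share of their change in bond order that the two forming and breaking bonds have made, the share of its change in bond order that C3-C7 has made and the share of its change in bond order that O9-C2 has made, all at the transition state.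

I look for what differs between the paths. The synchronicity is my next question: the synchronicity at the chair transition state, 0.64, is larger than that at the boat transition state, 0.58. Now the forming bond against the breaking bond, path by path: at the chair transition state, C3-C7 is less advanced than O9-C2, and O9-C2 is further along than C3-C7 at the boat transition state.

I move on to the products. For these, the reaction energy in electronic energy between the separate, relaxed molecules of the two sides at ωB97M-V/def2-TZVP//B3LYP-D3(BJ)/def2-SVP in the gas phase on the chair path, -18.1 kcal/mol, and that on the boat path, -18.1 kcal/mol, are about the same.

I end on the barriers from the method behind the geometries: the barrier in electronic energy above the reactant at its lowest located minimum at B3LYP-D3(BJ)/def2-SVP in the gas phase on the boat path, 27.1 kcal/mol, is higher than that on the chair path, 25.4 kcal/mol.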